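`CC[CH:7]=[O:9].[H]/N=[CH:1]/[NH2:5]`

Six atoms make up the ring in which everything changes at the saddle point: C1, H1, C7, O9, H5 and N5. What has to be known about it can be read off the two molecules. In `[H]/N=[CH:1]/[NH2:5]` the carbon C1 carries H1 and is bonded to N5, which carries H5. In `CC[CH:7]=[O:9]` the carbon C7 is doubly bonded to O9. The products are `CC[CH2:7][OH:9]` and `N=[C:1]=[NH:5]`. Two hydrogen atoms therefore pass from one molecule to the other. C1-H1 breaks and C7-H1 forms. N5-H5 breaks and O9-H5 forms. C7-O9 drops to a single bond, and N5-C1 rises to a double bond. Four bonds to hydrogen and two bonds between heavy atoms change in the same step.

How high is the saddle point of such a double transfer? A figure without its conventions tells a sceptic nothing. Which kind of energy is it, and counted from where? Here is the convention: unless something else is named, an energy here is an electronic energy at B3LYP-D3(BJ)/def2-SVP in the gas phase, and a barrier is counted from the separated molecules. That is also the level at which the saddle point and the minima on both sides were optimised. For the climb the calculation gives a 35.2 kcal/mol barrier in electronic energy above the separated molecules at B3LYP-D3(BJ)/def2-SVP in the gas phase. And where do the products lie against the starting molecules? The calculation gives a reaction energy of 10.1 kcal/mol in electronic energy between the separate, relaxed molecules of the two sides at B3LYP-D3(BJ)/def2-SVP in the gas phase.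

How much of this is the step, and how much is the level? The geometries are kept, and only the energies are taken anew, one level after another. With the next level the calculation gives a 42.9 kcal/mol barrier in electronic energy above the separated molecules at M06-2X/def2-TZVP//B3LYP-D3(BJ)/def2-SVP in the gas phase. How large is the shift against the geometry's own level? By the calculation, going from B3LYP-D3(BJ)/def2-SVP to M06-2X/def2-TZVP//B3LYP-D3(BJ)/def2-SVP, in electronic energy in the gas phase, raises the barrier, counted from the separated molecules, by 7.6 kcal/mol. For the two sides of the step the same level yields a reaction energy of 6.7 kcal/mol in electronic energy between the separate, relaxed molecules of the two sides at M06-2X/def2-TZVP//B3LYP-D3(BJ)/def2-SVP in the gas phase.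

What does the third level say about the same structures? The calculation gives a 45.5 kcal/mol barrier in electronic energy above the separated molecules at ωB97M-V/def2-TZVP//B3LYP-D3(BJ)/def2-SVP in the gas phase. For the products against the starting molecules it gives a reaction energy of 9.1 kcal/mol in electronic energy between the separate, relaxed molecules of the two sides at ωB97M-V/def2-TZVP//B3LYP-D3(BJ)/def2-SVP in the gas phase. What remains to ask is the shift of the climb against the geometry's own level: by the calculation, going from B3LYP-D3(BJ)/def2-SVP to ωB97M-V/def2-TZVP//B3LYP-D3(BJ)/def2-SVP, in electronic energy in the gas phase, raises the barrier, counted from the separated molecules, by 10.3 kcal/mol.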